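A: Here is the reaction as drawn: `C#[C:4][NH:8][C:7](=O)[OH:1]>>O=[C:7]=[NH:8].C#[C:4][OH:1]`. On seeing it, the forecaster thought of a four-centre exchange of heavy atoms in which no hydrogen moves.

B: Let me read the bonds off the structures. O1 is the hydroxyl oxygen on C7, and C4 is the alkynyl carbon on N8. The bond O1-C4 forms, N8-C4 breaks and C7-O1 breaks. That leaves `N=C=O` and `C#CO`. What did the forecaster make of the cost?

A: The forecaster mistakenly reasoned that the orbital on the oxygen reaching for the alkynyl carbon and the one still bound to the carbonyl carbon would point in nearly opposite directions, though in a four-membered ring those directions lie roughly at right angles. It reasoned that the nitrogen lone pair could not easily assist a migration across so small a ring. The alkynyl carbon was thought to be a poor acceptor for an in-plane attack by oxygen, since bending it should cost energy before any new bonding pays back.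

B: And anything on the other side of the balance?

A: The forecaster argued that the cumulated double bond growing at nitrogen would stabilise the departing fragment, and that the carbonyl oxygen would help to hold electron density. It therefore expected a barrier above the usual range for cycloreversions that transfer a hydrogen.

B: And the geometry at the saddle point?

A: The forecaster pictured both breaking bonds as stretched but not severed, in a roughly symmetric rhombus. It expected neither breaking bond to be more advanced than the other, so the transition state should sit centrally along the path.

B: Then to the calculation, geometry before energy. How does C7-O1 start, and where does it stand at the saddle point?

A: The optimised structures have C7-O1 at 1.34 Å at the reactant end of the path and C7-O1 at 1.85 Å at the transition state. The forecast of 1.85 Å for C7-O1 is exactly the calculated value and counts as a hit.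

B: Now the bond from nitrogen to the alkynyl carbon.

A: There the computed path has N8-C4 at 1.35 Å at the reactant end of the path and N8-C4 at 1.51 Å at the transition state. On that distance, the forecast of 1.80 Å for N8-C4 is 0.29 Å longer than the calculated value.

B: And the new bond in the ring of four reacting atoms?

A: The saddle point shows O1-C4 at 1.48 Å, and the path ends with O1-C4 at 1.30 Å at the product end of the path. The motion across the top has a single imaginary frequency of 389i cm-1, and C7-O1 makes up 74% of the stretching of the three forming and breaking bonds in the imaginary mode.

B: How far has each bond come in its bond order? Give the definitions once.

A: For this, the charges are IAO charges and the bond orders are of Wiberg's kind, in the IAO basis, at B3LYP-D3(BJ)/def2-SVP. In the calculation C7-O1 has covered 65% of the way to its product bond order at the transition state, O1-C4 has covered 66% of the way to its product bond order, and N8-C4 has covered 31% of the way to its product bond order. Between the two breaking bonds, the bond order of C7-O1 at the transition state, 0.38, is smaller than that of N8-C4, 0.80. The forecast that neither breaking bond would be more advanced does not hold: C7-O1 is ahead of N8-C4. For N8-C7 the same analysis gives an N8-C7 bond order of 1.44 at the transition state.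

B: And the sequence along the path?

A: The path runs in one stage. Within it, along the path C7-O1 changes before N8-C4, and along the path O1-C4 changes before N8-C4.

B: Do the charges on the migrating oxygen move?

A: The analysis assigns -0.47 e on O1 at the reactant end of the path and -0.42 e on O1 at the transition state.

B: Where does the saddle point then lie overall?

A: As a mean, the three forming and breaking bonds have made 54% of their change in bond order on average. As to its place on the path, the blind forecast that the transition state would be central holds: the saddle point is central.

B: Now the energies. State the convention.

A: For the energies, what follows is electronic energy at ωB97M-V/def2-TZVP on geometries from B3LYP-D3(BJ)/def2-SVP in the gas phase wherever nothing else is named, with each barrier counted from the minimum at the reactant end of the path. The two ends of the path are separated by a reaction energy of 23.7 kcal/mol in electronic energy between the minima at the two ends of the path at ωB97M-V/def2-TZVP//B3LYP-D3(BJ)/def2-SVP in the gas phase.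

B: And the height of the climb?

A: The calculation finds a barrier in electronic energy above the minimum at the reactant end of the path at ωB97M-V/def2-TZVP//B3LYP-D3(BJ)/def2-SVP in the gas phase that comes to 81.2 kcal/mol. Against that number, the blind forecast of 50.0 kcal/mol for the barrier in electronic energy above the minimum at the reactant end of the path at ωB97M-V/def2-TZVP//B3LYP-D3(BJ)/def2-SVP in the gas phase lies 31.2 kcal/mol under the calculated value.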